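I start with the groups. In `CC[N:3]=[N+:5]=[N-:1]` an ethyl group sits on N3, N5 stands in the middle of the chain, and N1 stands at its end. N5 carries the formal plus charge and N1 the formal minus charge. In `CS(=O)(=O)[C:4](C)=[CH2:7]` C4 carries a methyl group and a methylsulfonyl group. C7 is a bare methylene end.

Written out, the step is `CC[N:3]=[N+:5]=[N-:1].CS(=O)(=O)[C:4](C)=[CH2:7]>>CC[N:3]1[N:5]=[N:1][C@:4](C)(S(C)(=O)=O)[CH2:7]1`.

As drawn, from left to right, this step is a 1,3-dipolar cycloaddition of an azide to an alkene.

Now I read the changes off the drawing. N3-C7 forms. N1-C4 forms. C7-C4 drops to a single bond. N3-N5 drops to a single bond. The ethyl group stays on N3, and the methyl and methylsulfonyl groups stay on C4. The ring of the product holds N3, N5, N1, C4 and C7, which makes five atoms. That settles the structures, and I move on to the energies.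

Three questions are open. How high is the saddle point? What does each other level give for that same saddle point? What reaction energy goes with each level?

I fix the geometries next. The saddle point and the minima on both sides were optimised at B3LYP-D3(BJ)/def2-SVP. Every other level is a single point on those structures. At the saddle point the reacting atoms form a ring of five atoms.

I need a convention for the energies. Here the level is B3LYP-D3(BJ)/def2-SVP in the gas phase, energies are told in electronic energy and a barrier is measured from the separated molecules, save where something else is named.

I begin with the geometry's own level, where the calculation finds an 8.1 kcal/mol barrier in electronic energy above the separated molecules at B3LYP-D3(BJ)/def2-SVP in the gas phase.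

Now the single points, one at a time. The first brings a 14.0 kcal/mol barrier in electronic energy above the separated molecules at B3LYP-D3(BJ)/def2-TZVP//B3LYP-D3(BJ)/def2-SVP in the gas phase.

I go on to the next name, which carries a 13.2 kcal/mol barrier in electronic energy above the separated molecules at PBE0-D3(BJ)/def2-TZVP//B3LYP-D3(BJ)/def2-SVP in the gas phase.

The third single point comes out with an 18.3 kcal/mol barrier in electronic energy above the separated molecules at ωB97X-D/def2-TZVP//B3LYP-D3(BJ)/def2-SVP in the gas phase.

Now the product side of the path, in the same order. I note a reaction energy that comes to -34.2 kcal/mol in electronic energy between the separate, relaxed molecules of the two sides at B3LYP-D3(BJ)/def2-SVP in the gas phase.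

The first single point has a reaction energy that comes to -24.4 kcal/mol in electronic energy between the separate, relaxed molecules of the two sides at B3LYP-D3(BJ)/def2-TZVP//B3LYP-D3(BJ)/def2-SVP in the gas phase.

The second one has a reaction energy that comes to -33.4 kcal/mol in electronic energy between the separate, relaxed molecules of the two sides at PBE0-D3(BJ)/def2-TZVP//B3LYP-D3(BJ)/def2-SVP in the gas phase.

The third one has a reaction energy that comes to -30.3 kcal/mol in electronic energy between the separate, relaxed molecules of the two sides at ωB97X-D/def2-TZVP//B3LYP-D3(BJ)/def2-SVP in the gas phase.

That leaves the shifts of the barrier, and I keep the order I have used so far. I take the single points one by one against the geometry's own level.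

To begin, set against B3LYP-D3(BJ)/def2-SVP, B3LYP-D3(BJ)/def2-TZVP//B3LYP-D3(BJ)/def2-SVP raises the barrier, counted from the separated molecules, by 5.9 kcal/mol; both barriers are in electronic energy in the gas phase.

Next, set against B3LYP-D3(BJ)/def2-SVP, PBE0-D3(BJ)/def2-TZVP//B3LYP-D3(BJ)/def2-SVP raises the barrier, counted from the separated molecules, by 5.1 kcal/mol; both barriers are in electronic energy in the gas phase.

Finally, set against B3LYP-D3(BJ)/def2-SVP, ωB97X-D/def2-TZVP//B3LYP-D3(BJ)/def2-SVP raises the barrier, counted from the separated molecules, by 10.2 kcal/mol; both barriers are in electronic energy in the gas phase.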